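At the reactant end of the path every bond stands as drawn, in the sulfine `CC(C)/[CH:7]=[S+:3]/[O-:5]` and in the alkene `CO[C:2](C)=[CH2:9]`. The step as a whole is written `CC(C)/[CH:7]=[S+:3]/[O-:5].CO[C:2](C)=[CH2:9]>>CO[C@:2]1(C)[O:5][S:3][C@@H:7](C(C)C)[CH2:9]1`. The step drawn here, read from left to right, is a 1,3-dipolar cycloaddition of a sulfine (a thiocarbonyl oxide) to an alkene. This sulfine has two forms, and this step starts from the one with the larger group on carbon across from the oxygen; its barrier and reaction energy count from that form alone.

In the sulfine, C7 carries a hydrogen and an isopropyl group and is joined by a double bond to S3. S3 bears the formal positive charge and is joined by a single bond to O5, which bears the formal negative charge. The three atoms C7, S3 and O5 make up the dipole. In the alkene, C2 carries a methoxy group and a methyl group and is joined by a double bond to C9, a methylene end. Two bonds form, C7-C9 and O5-C2: each end of the dipole takes one end of the alkene. C7-S3 drops to a single bond, and C9-C2 drops to a single bond. The drawn product `CO[C@:2]1(C)[O:5][S:3][C@@H:7](C(C)C)[CH2:9]1` holds a ring of five atoms, and the formal charges of the sulfine are gone from it. Going round that ring, the atoms run O5, S3, C7, C9, C2. The methoxy and methyl groups share C2, and the isopropyl group stays on C7. This path is the endo one, with the methyl group of the alkene as the reference group.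

In what follows, energies are given in electronic energy at B3LYP-D3(BJ)/def2-SVP in the gas phase and a barrier is counted from the complex of the two partners, unless something else is named. Alongside, the bond orders are of Wiberg's kind, in the IAO basis. The distances to watch are C7-C9 and O5-C2. The point at 25% of the stretch of the path in which the bonds change has an electronic energy at B3LYP-D3(BJ)/def2-SVP in the gas phase of 12.2 kcal/mol above the complex of the two partners, with 2.29 Å for C7-C9 (bond order 0.27), 2.68 Å for O5-C2 (0.10).

Where does the transition state lie? On the computed path, the transition state comes at 33% of the stretch of the path in which the bonds change. How high is it? The climb to it comes out as a 12.8 kcal/mol barrier above the complex of the two partners, in electronic energy at B3LYP-D3(BJ)/def2-SVP in the gas phase. Beside it stands an 18.9 kcal/mol barrier above the complex of the two partners, in electronic energy at ωB97M-V/def2-TZVP//B3LYP-D3(BJ)/def2-SVP in the gas phase.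

Do C7-C9 and O5-C2 change together, or one after the other? Along the path O5-C2 lags behind C7-C9. In numbers, C7-C9 has made half of its change by 38% of the stretch of the path in which the bonds change, and O5-C2 has made half of its change by 69% of that stretch.

The same two bonds, C7-C9 and O5-C2, are the ones to read again. The point at 97% of the stretch of the path in which the bonds change has an electronic energy at B3LYP-D3(BJ)/def2-SVP in the gas phase of 31.4 kcal/mol below the complex of the two partners, with 1.54 Å for C7-C9 (bond order 1.00), 1.58 Å for O5-C2 (0.82). The point at 97% of that stretch is not the path's end: its energy stands 9.6 kcal/mol above the minimum at the product end of the path. The calculation gives a reaction energy that comes to -41.0 kcal/mol between the minima at the two ends of the path, in electronic energy at B3LYP-D3(BJ)/def2-SVP in the gas phase. Oxidised sulfur needs a larger basis than def2-SVP. B3LYP-D3(BJ)/def2-SVP puts this step's reaction energy too low: on the same geometries ωB97M-V/def2-TZVP gives -36.7 kcal/mol.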